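Student: How high is the barrier when these two molecules close a ring, and what does the transition state look like?

Tutor: Let us begin as a forecaster did who saw only the drawn structures. The forecaster thought of a dipolar cycloaddition of a diazo compound onto an acrylate ester. It reasoned that the carbon end of the dipole would be the nucleophilic end, and that the alkene carbon remote from the ester group would be the place to receive it. The forecaster argued that the two alkyl groups on the diazo carbon should make that carbon a stronger nucleophile, and that the ester group should sharpen the match of the frontier orbitals. The barrier was therefore expected to be low for a ring closure of this kind. The forecaster pictured both new bonds forming in one event but unevenly. It expected the carbon-carbon contact to be the shorter one, since it thought of that contact as the one carrying the electron flow. The nitrogen-carbon contact was expected to be the longer one, since the forecaster judged the nitrogen end to be the weaker nucleophile and its target carbon to be the substituted one. With both contacts expected to stand well above their final lengths, the forecaster concluded that the transition state should come early.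

Now the structures themselves. To name the molecules, partner A is `CC[C:6](C)=[N+:5]=[N-:7]`, which bears N5, C6 and N7, and partner B is `[CH2:1]=[CH:4]C(=O)OC`, which bears C1 and C4. The whole change is `CC[C:6](C)=[N+:5]=[N-:7].COC(=O)[CH:4]=[CH2:1]>>CC[C@@:6]1(C)[N:5]=[N:7][C@@H:4](C(=O)OC)[CH2:1]1`. As drawn, C6-C1 forms and N7-C4 forms, and the product is a ring of five atoms that holds a nitrogen-nitrogen double bond. C6 keeps its ethyl and methyl groups, C4 keeps the ester group, and C1 is the methylene end of the alkene.

We turn to the geometry of the saddle point, where the reacting atoms form a ring of five. The optimised structure has C6-C1 measuring 2.17 Å at the transition state. On this carbon-carbon distance, the forecast of 2.22 Å for C6-C1 is 0.05 Å longer than the calculated value and counts as a hit. For a sense of the distance still to be covered, the finished ring has C6-C1 measuring 1.55 Å at the product end of the path. The other contact is N7-C4 measuring 2.45 Å at the transition state. The forecast of 2.52 Å for N7-C4 is 0.07 Å longer than the calculated value and counts as a hit. In the finished ring one finds N7-C4 measuring 1.51 Å at the product end of the path.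

Lengths tell only part of how far a bond has come, and bond orders tell the rest. A word on definitions: bond orders are Wiberg bond orders in the IAO basis and charges are IAO charges, at B3LYP-D3(BJ)/def2-SVP. By that count, C6-C1 has made 37% of its change in bond order at the transition state, and N7-C4 has made 21% of its change in bond order. Pooling the two, on average the two forming bonds stand at 29% of their change in bond order. As to where the saddle point lies on the way from reactants to product, the blind forecast that the transition state would be early holds: this is an early transition state.

That leaves your question about the height. The convention comes once: barriers are counted from the separated molecules; unless something else is named they are given in electronic energy with zero-point energy, in the gas phase, at ωB97M-V/def2-TZVP//B3LYP-D3(BJ)/def2-SVP. The ring closure releases energy, with a -37.1 kcal/mol reaction energy in electronic energy with zero-point energy between the separate, relaxed molecules of the two sides at ωB97M-V/def2-TZVP//B3LYP-D3(BJ)/def2-SVP in the gas phase. For the climb itself the calculation gives a 4.9 kcal/mol barrier in electronic energy with zero-point energy above the separated molecules at ωB97M-V/def2-TZVP//B3LYP-D3(BJ)/def2-SVP in the gas phase. Set against that number, the blind forecast of 12.0 kcal/mol for the barrier in electronic energy with zero-point energy above the separated molecules at ωB97M-V/def2-TZVP//B3LYP-D3(BJ)/def2-SVP in the gas phase lies 7.1 kcal/mol over the calculated value.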